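`C[CH:1]=[C:7]=O.C[Si](C)(C)OC[CH:3]=[O:6]>>C[Si](C)(C)OC[C@@H:3]1[C@@H:1](C)[C:7](=O)[O:6]1`

`O=[C:7]=[CH:1]F.C[Si](C)(C)OC[CH:3]=[O:6]>>C[Si](C)(C)OC[C@H:3]1[C@H:1](F)[C:7](=O)[O:6]1`

As drawn, from left to right, either reaction is a [2+2] cycloaddition of a ketene with a carbonyl compound to a beta-lactone.

The carbonyl partner stays the same in both: a small aldehyde, with C3 double-bonded to O6 and a methylene on C3 that carries a trimethylsilyl ether oxygen. The bond changes are shared as well, for the methyl member and the fluoro member alike. C1-C3 forms, joining the end carbon of the ketene to the aldehyde carbon. C7-O6 forms, joining the central ketene carbon to the aldehyde oxygen. Two bonds form and none breaks outright: C1-C7 drops to a single bond, and C3-O6 drops to a single bond. The ketene is the partner that differs. In the methyl member it is methylketene, with a methyl group on C1; in the fluoro member it is fluoroketene, with a fluorine atom on C1. Each C1 also bears one hydrogen. The changed group therefore sits directly on a reacting atom, the one that gains the bond to C3. Each product is a beta-lactone, a four-membered cyclic ester. Its ring runs through C1, C3, O6 and C7, with the ketene oxygen left as the carbonyl oxygen on C7 and the silyl ether side chain on C3.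

At 1.0 kcal/mol or less a gap counts as too close to call; no structure is optimised anew for the other kind of energy: geometries and harmonic frequencies are those of B3LYP-D3(BJ)/def2-SVP; all barriers here come from one level, B3LYP-D3(BJ)/def2-SVP, in the gas phase; either member's barrier starts from the separated molecules; a zero-point-corrected energy holds the electronic energy and the zero-point energy of the harmonic vibrations.

For the methyl member the barrier in electronic energy is 16.1 kcal/mol, for the fluoro member it is 5.6 kcal/mol, a gap of 10.5 kcal/mol with the fluoro member as the lower.

The methyl member's barrier stands at 18.1 kcal/mol and the fluoro member's at 7.5 kcal/mol in the zero-point-corrected energy; the gap is 10.6 kcal/mol, and the lower barrier is the fluoro member's.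

The barriers move by +2.0 kcal/mol for the methyl member and by +1.9 kcal/mol for the fluoro member between electronic energy and the zero-point-corrected energy; with its sign, as the fluoro member's barrier less the methyl member's, the gap reads -10.5 kcal/mol and then -10.6 kcal/mol: a move of 0.1 kcal/mol.

Taking the counted pairs of the class together, 461 pairs of 357 reactions, the sizes of the moves have these medians: 1.6 kcal/mol for a barrier, 0.1 kcal/mol for a gap; for eight of ten gaps the move is 0.3 kcal/mol or less; where the gap is called in electronic energy, in 338 pairs, the order holds in the zero-point-corrected energy in 333, turns in none and is too close to call in 5; this pair is among those counted.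

Where a further pair of the class comes in, the gap in the zero-point-corrected energy is usually found within 0.3 kcal/mol of the gap in electronic energy; against a gap's 0.1 kcal/mol, a barrier's own median move is 1.6 kcal/mol: twice as much or more; how true the harmonic treatment is lies outside these numbers.

For this pair the gap's move is 0.1 kcal/mol: within the 0.3 kcal/mol that covers eight cases of ten; the pair's order holds: the fluoro member has the lower barrier in electronic energy and in the zero-point-corrected energy.

How often such an estimate holds was counted on some computed cases of the class; for further cases it may hold less often.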